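In `[CH3:4][OH:9].C[C@@H](c1ccccc1Cl)[CH:7]=[O:1]>>[CH2:4]=[O:9].C[C@@H](c1ccccc1Cl)[CH2:7][OH:1]` the bonds to be made are H4-C7 and H9-O1, and the bonds to be broken are H4-C4 and O9-H9. The step drawn here, read from left to right, is an uncatalysed transfer of two hydrogens from an alcohol to a carbonyl group.

What are the two molecules on the left? The alcohol is methanol, `[CH3:4][OH:9]`: C4 carries three hydrogens, H4 among them, and a single bond to O9, and O9 carries H9. The carbonyl partner is the aldehyde `C[C@H]([CH:7]=[O:1])c1ccccc1Cl`. Its carbon C7 carries one hydrogen and a double bond to O1.

What sits at the reacting atoms beyond these bonds? On the methanol side there is nothing further: C4 and O9 make up its whole heavy-atom frame. The third substituent of C7 is a stereocentre, which bears a hydrogen, a methyl group and a benzene ring. That ring has six carbons and holds a chlorine on the carbon next to the point of attachment.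

Where does each hydrogen go? H4 passes from carbon to carbon, from C4 to C7. H9 passes from oxygen to oxygen, from O9 to O1. In the same step C4-O9 rises to a double bond and C7-O1 drops to a single bond.

What is new on the right? `[CH2:4]=[O:9]` is formaldehyde, in which C4 now bears two hydrogens and a double bond to O9. `C[C@H]([CH2:7][OH:1])c1ccccc1Cl` is an alcohol: C7 now bears the former H4 as well as its own hydrogen, and O1 bears the former H9. The stereocentre is drawn with the same arrangement on both sides.

Electronic energies in the gas phase, barriers from the separated molecules; both levels on geometries from B3LYP-D3(BJ)/def2-SVP. This step's barrier is 20.4 kcal/mol at B3LYP-D3(BJ)/def2-SVP and 26.0 kcal/mol at B3LYP-D3(BJ)/def2-TZVP: it moves by +5.6 kcal/mol. Its class, 75 steps computed alike, has a median of +5.4 kcal/mol for that change, with eight of ten from +4.5 kcal/mol to +6.1 kcal/mol: this step lies inside that span. Add the class's median to a barrier at B3LYP-D3(BJ)/def2-SVP: in eight of ten or more of these steps the sum lay within 0.9 kcal/mol of the barrier at B3LYP-D3(BJ)/def2-TZVP; on a next step of the class allow for as much. For this step the sum is 25.8 kcal/mol and the barrier at B3LYP-D3(BJ)/def2-TZVP 26.0 kcal/mol: 0.2 kcal/mol apart, within the allowance; taken as it is, the barrier at B3LYP-D3(BJ)/def2-SVP misses that at B3LYP-D3(BJ)/def2-TZVP by 5.6 kcal/mol; this step is one of the 75 steps counted.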